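`CO/[CH:6]=[CH:3]/[O:1][CH2:5]/[CH:7]=[CH:9]/C`

C6-C9 has to form in this rearrangement and O1-C5 has to break. Along the same chain of atoms, C3-O1 and C5-C7 rise to double bonds, while C6-C3 and C7-C9 drop to single bonds. The methoxy member runs as `CO/[CH:6]=[CH:3]/[O:1][CH2:5]/[CH:7]=[CH:9]/C>>CO[C@H:6]([C@@H:9](C)[CH:7]=[CH2:5])[CH:3]=[O:1]`, and the trimethylsilyl member as `C[Si](C)(C)/[CH:6]=[CH:3]/[O:1][CH2:5]/[CH:7]=[CH:9]/C>>C[Si](C)(C)[C@H:6]([C@@H:9](C)[CH:7]=[CH2:5])[CH:3]=[O:1]`. At the transition state of each, the reacting atoms form a ring of six atoms, a chair.

The two reactions differ in one group and in nothing else: the group on C6, methoxy in one member and trimethylsilyl in the other. That places the change directly on a reacting atom. C6 is one end of the bond that forms, and it is also bonded to C3, which in turn carries O1. The group thus stands on an atom that gains a bond, two bonds away from the oxygen end of the bond that breaks. At the other end of the array, C9 carries a methyl group in both members, and C5 is a methylene end.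

Three questions are open. What does the exchange do to the barrier? Does it reach the bond at C6 alone, or also O1-C5, at the far end of that chain? And where does the step end for each group?

Unless something else is named, an energy here is an electronic energy at ωB97M-V/def2-TZVP on geometries from B3LYP-D3(BJ)/def2-SVP in the gas phase, and a barrier is counted from the reactant at its lowest located minimum. Turning to the barrier itself, from the methoxy member to the trimethylsilyl member the barrier in electronic energy above the reactant at its lowest located minimum at ωB97M-V/def2-TZVP//B3LYP-D3(BJ)/def2-SVP in the gas phase goes up by 6.2 kcal/mol, from 28.9 kcal/mol to 35.1 kcal/mol.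

Each transition state can now be taken bond by bond. Bond orders are Wiberg bond orders in the IAO basis, at B3LYP-D3(BJ)/def2-SVP. The group stands on C6, and the bond to ask about is C6-C9. How long is it at each saddle point, and how long is the bond that breaks? The optimised structures show 2.40 Å for C6-C9 and 2.03 Å for O1-C5 at the transition state of the methoxy member, against 2.39 Å for C6-C9 and 1.99 Å for O1-C5 at the transition state of the trimethylsilyl member. The two members are about the same in the C6-C9 distance, the share of its change in bond order that C6-C9 has made and the share of its change in bond order that O1-C5 has made, all at the transition state. The bond to look at then is O1-C5, at the other end of the chain. O1-C5 at the transition state of the trimethylsilyl member, 1.99 Å, is shorter than that bond at the transition state of the methoxy member, 2.03 Å.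

Which of the two bonds has come further within each member? O1-C5 is further along than C6-C9 at the transition state of the methoxy member, and O1-C5 is further along than C6-C9 at the transition state of the trimethylsilyl member. As for the place of the saddle point on the path, the transition state is central in both members.

The step ends at an aldehyde, with C3 as its carbonyl carbon: `C=C[C@H](C)[C@H](C=O)OC` for methoxy and `C=C[C@H](C)[C@H](C=O)[Si](C)(C)C` for trimethylsilyl. How do the two ends compare? The reaction energy in electronic energy between the separate, relaxed molecules of the two sides at ωB97M-V/def2-TZVP//B3LYP-D3(BJ)/def2-SVP in the gas phase for the methoxy member, -17.7 kcal/mol, is lower than that for the trimethylsilyl member, -13.0 kcal/mol.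

For comparison, the barrier in electronic energy above the reactant at its lowest located minimum at B3LYP-D3(BJ)/def2-SVP in the gas phase for the methoxy member, 22.3 kcal/mol, is lower than that for the trimethylsilyl member, 28.7 kcal/mol.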